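`O=[C:2]1[CH:1]=[C:3](C(F)(F)F)[C@@H:5]1c1cccnc1`

The question is which bonds change when the substituted cyclobutenone below reacts, and how high the barrier of that change is. C5 carries a hydrogen and a pyridyl group and is the one tetrahedral stereocentre of the molecule. Its ring neighbour C3 bears the trifluoromethyl group, C1 bears a hydrogen, and C2 bears the carbonyl oxygen. The reaction as drawn is `O=[C:2]1[CH:1]=[C:3](C(F)(F)F)[C@@H:5]1c1cccnc1>>O=[C:2]=[CH:1]/[C:3](C(F)(F)F)=[CH:5]/c1cccnc1`.

The reactant is a ring of four carbons that holds one carbon-carbon double bond and one ketone. The product no longer has that ring: those four carbons stand in an open chain. Nothing joins the molecule and nothing leaves it, so reactant and product are isomers. Reading the atoms along the product gives the sequence C2, C1, C3, C5. C2 and C5 are neighbours in the ring and stand at the two ends of the chain, so C2-C5 breaks. No new bond forms between atoms that stood apart in the reactant. C2-C1 rises to a double bond, and C2 then has two double bonds, one to the oxygen and one to C1: this is a ketene unit. C3-C5 rises to a double bond, and that new carbon-carbon double bond has the trifluoromethyl group at C3 and the pyridyl group at C5. C1-C3 drops to a single bond, and it links the ketene unit to that double bond. The substituents stay on the carbons that held them in the reactant. C5 has three neighbours in the product, namely a hydrogen, the pyridyl group and C3, and the product has no tetrahedral stereocentre. All four changes belong to the same step. How high is its barrier?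

No structure was relaxed in a solvent: each number there rests on single points at the gas-phase geometries and is set against the gas phase; energies are electronic, at B3LYP-D3(BJ)/def2-SVP, the barrier counted from the minimum at the reactant end of the path; 0.5 kcal/mol or less counts as about the same. For this opening of the ring, the calculation gives a barrier of 19.5 kcal/mol in the gas phase. With the conductor-like model, acetonitrile raises the barrier by 1.5 kcal/mol; toluene raises it by 0.8 kcal/mol. With SMD, acetonitrile raises the barrier by 2.0 kcal/mol; toluene raises it by 1.2 kcal/mol. For each solvent the two continuum models, the conductor-like one and SMD, give barriers within 0.5 kcal/mol of each other. Charges are IAO charges. The labelled atoms are the ring carbons C1, C2, C3 and C5 as drawn: C2-C5 breaks, C2-C1 rises to a double bond, C3-C5 rises to a double bond and C1-C3 drops to a single bond. Signs aside, the labelled atoms bear 0.15 e more charge at the transition state than at the reactant end of the path. In every 100 steps computed alike whose labelled atoms bear over 0.10 e more charge, signs aside, at the transition state, acetonitrile in the conductor-like model lowers the barrier in 64, raises it in 16 and leaves it about the same in 20: this step belongs to the 16 with the higher barrier; in SMD acetonitrile raises this step's barrier.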